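`N#Cc1ccc([C:1](/[CH:6]=[CH:9]\[CH:2]=[CH2:5])=[O:7])cc1`

Which bonds among C5, O7, C1, C6, C9 and C2 have to be made and broken in `N#Cc1ccc([C:1](/[CH:6]=[CH:9]\[CH:2]=[CH2:5])=[O:7])cc1>>N#Cc1ccc([C:1]2=[CH:6][CH:9]=[CH:2][CH2:5][O:7]2)cc1`?

As drawn, from left to right, this step is a 6 pi electrocyclic ring closure.

What stands on the left? It is an open-chain conjugated ketone. Its carbonyl carbon C1 is double-bonded to O7 and bears a para-cyanophenyl group and a chain of four carbons. That chain holds two double bonds, one between C6 and C9 and one between C2 and C5, and it ends in C5, a methylene end. The double bond between C6 and C9 is drawn cis, with C1 and C2 on one side of it.

What stands on the right? It is a neutral pyran bearing the para-cyanophenyl group. Its ring has six atoms, five carbons and one oxygen, and it is the one ring that the step creates.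

Which bonds are new, and which are gone? C5-O7 forms, and it is the one new bond, joining the methylene end to the carbonyl oxygen. No link between two atoms is severed as drawn. C1-O7 drops to a single bond, as do C9-C6 and C5-C2. C6-C1 rises to a double bond, and C2-C9 rises to a double bond.

What sits at the reacting atoms? The para-cyanophenyl group on C1 is the one substituent there. C6, C9 and C2 each bear one hydrogen, C5 bears two, and O7 bears none.

Throughout this class one molecule becomes another; both reaction energies are differences between the reactant and the product, each at its lowest located minimum, product side less reactant side; a single level serves throughout, B3LYP-D3(BJ)/def2-SVP in the gas phase, for geometries and harmonic frequencies too.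

A correction of +1.5 kcal/mol leads from this step's reaction energy of -1.9 kcal/mol in electronic energy to -0.4 kcal/mol with zero-point energy.

Zero-point energy is what vibrations hold even at absolute zero; as many molecules leave as entered, and what changes is how stiff the vibrations are.

For the 14,077 computed steps of whatever class in which one molecule becomes another, the largest with 26 non-hydrogen atoms, the corrections centre on a median of 0.0 kcal/mol, with four in five between -0.9 kcal/mol and +1.8 kcal/mol; for any such step of a class not counted here the electronic reaction energy stands as the estimate; margin 1.8 kcal/mol.

Counting this class alone, 178 steps give a median correction of +1.9 kcal/mol, four in five between +1.6 kcal/mol and +2.1 kcal/mol; this step's own correction lies under that range.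

On a further step of the class the estimate of the reaction energy with zero-point energy is its electronic reaction energy plus 1.9 kcal/mol, give or take 0.3 kcal/mol (how far that range reaches from its median); neither margin says how accurate a reaction energy is at this level: each measures the spread of the correction.

This step by the coarser rule: -1.9 kcal/mol unchanged, against -0.4 kcal/mol from the calculation, a gap of 1.5 kcal/mol, inside that rule's margin of 1.8 kcal/mol.

Worked with the class's median, -1.9 kcal/mol plus 1.9 kcal/mol comes to 0.0 kcal/mol, 0.4 kcal/mol from the computed -0.4 kcal/mol, outside the class's margin of 0.3 kcal/mol; the nearer estimate is the class's.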